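Student: How far does the barrier of this step differ from one level of theory to another?

Tutor: Let us start from the drawing, `C[C:3]#[N+:4][CH2-:5].C1CC1[N:8]=[CH2:7]>>C[C:3]1=[N:4][CH2:5][N:8](C2CC2)[CH2:7]1`. On the left stand two molecules. In one, C3 carries a methyl group and is triply bonded to N4, which has a formal positive charge; N4 is joined to C5, a methylene end with a formal negative charge. In the other, N8 carries a cyclopropyl group and is doubly bonded to C7, a methylene end.

The step drawn here, read from left to right, is a 1,3-dipolar cycloaddition of a nitrile ylide to an imine.

Two bonds form, C3-C7 and C5-N8. C7-N8 drops to a single bond, and C3-N4 drops to a double bond. The atoms C3, N4, C5, N8 and C7 make up a five-membered ring in the product, so the methyl group remains on C3 and the cyclopropyl group remains on N8, both as substituents of that ring. The product carries no formal charges.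

The saddle point and the minima on both sides were optimised at B3LYP-D3(BJ)/def2-SVP, the geometry's own level. Two further levels, B3LYP/def2-SVP and B3LYP-D3(BJ)/def2-TZVP, are single points on those structures. Which way does the barrier shift at each of the two further levels, and by how much? How high is the barrier at each of the three? Let us keep these questions apart and take the shifts first.

The level is B3LYP-D3(BJ)/def2-SVP in the gas phase and the energies are given in electronic energy, unless something else is named; a barrier is counted from the separated molecules.

Take the level that shares its basis set with the geometry's own level: going from B3LYP-D3(BJ)/def2-SVP to B3LYP/def2-SVP//B3LYP-D3(BJ)/def2-SVP, in electronic energy in the gas phase, raises the barrier, counted from the separated molecules, by 7.4 kcal/mol. The second shift belongs to the level with the other basis set: going from B3LYP-D3(BJ)/def2-SVP to B3LYP-D3(BJ)/def2-TZVP//B3LYP-D3(BJ)/def2-SVP, in electronic energy in the gas phase, raises the barrier, counted from the separated molecules, by 1.7 kcal/mol.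

Now for the barrier itself, with the geometry's own level at the head of the list: keeping the structures of the saddle point and of the minima on both sides as B3LYP-D3(BJ)/def2-SVP gave them, the barrier in electronic energy above the separated molecules in the gas phase is 5.0 kcal/mol at B3LYP-D3(BJ)/def2-SVP, 12.4 kcal/mol at B3LYP/def2-SVP and 6.7 kcal/mol at B3LYP-D3(BJ)/def2-TZVP.

One question remains, and it concerns the two ends of the path: what separates the relaxed molecules on the left from the relaxed product on the right? The geometry's own level gives a -63.5 kcal/mol reaction energy in electronic energy between the separate, relaxed molecules of the two sides at B3LYP-D3(BJ)/def2-SVP in the gas phase. Next in the order of levels comes a -57.3 kcal/mol reaction energy in electronic energy between the separate, relaxed molecules of the two sides at B3LYP/def2-SVP//B3LYP-D3(BJ)/def2-SVP in the gas phase. The list closes with a -58.6 kcal/mol reaction energy in electronic energy between the separate, relaxed molecules of the two sides at B3LYP-D3(BJ)/def2-TZVP//B3LYP-D3(BJ)/def2-SVP in the gas phase. Outside that comparison, ωB97M-V/def2-TZVP, which benchmarks usually find more accurate, gives this step a reaction energy of -69.8 kcal/mol on the same geometries. ωB97M-V/def2-TZVP also gives this step a barrier of 7.3 kcal/mol, though there it is not clearly the better level.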